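The forecaster could see the structures, the bonds that change, the level, the medium and what was asked, and it could see no number of the calculation. The reaction as drawn is `n1c(SC)occ1[CH:3]=[O:5].[CH:7](=[CH:6]\[N:4]1CCC[C@H]1[C:8](=O)[OH:2])/C>>[CH:6](/[C@H:7]([C@H:3]([OH:5])c1coc(SC)n1)C)=[N+:4]1/CCC[C@H]1[C:8](=O)[O-:2]`.

In kind, the step is an addition of a proline enamine to an aldehyde.

In the substrate, C3 is the aldehyde carbon, double-bonded to O5. In the propanal proline enamine, C6 and C7 share a double bond, N4 is attached to C6, and H2 sits on O2 of the acid group. On the product side, C3 and C7 are joined, O5 bears the former H2, N4 bears a formal plus charge, and O2 bears a formal minus charge. Two bonds form, C3-C7 and O5-H2, and one breaks, H2-O2. C6-C7 becomes single, C3-O5 becomes single, and N4-C6 turns into a double bond.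

The forecaster reasoned that charge separation in the gas phase would be costly, and it argued that a single ion pair would hold that charge compactly. It expected the acid to activate the aldehyde strongly. The forecaster thought the oxazole ring should make C3 more electrophilic than the carbonyl carbon of a simple aliphatic aldehyde. It expected the electron-rich enamine to meet only slight hindrance from its methyl group at C7. The forecaster reasoned that weak contacts between acid and aldehyde and between ring and pyrrolidine should offset much of the intrinsic climb, because energies would be counted from separated molecules. The forecaster concluded that the transition state should sit near the energy of the separate molecules, slightly above it.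

For the geometry, the forecaster argued that the product should be poorly stabilised in the gas phase, and it concluded that C3-C7 should be well formed at the transition state. It reasoned that the proton would have to neutralise the negative charge growing on O5. H2-O2 was thought to be clearly stretched from its normal length.

A neural network potential named OrbMol v2 gave geometries and energies.

Barriers count from the separate molecules, as gas-phase electronic energy.

For the step as a whole, the calculation returns a reaction energy of -10.2 kcal/mol between the separate, relaxed molecules of both sides. The saddle point carries a barrier of 9.6 kcal/mol. The blind forecast of 2.0 kcal/mol for the barrier lies 7.6 kcal/mol under the calculated value. One initial conformer lies behind the barrier.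

The Wiberg bond orders were computed with GFN2-xTB. The carbon framework shows C3-C7 with a bond order of 0.42 at the saddle and C6-C7 with a bond order of 1.33. Beside these stand N4-C6 with a bond order of 1.43, C3-O5 with a bond order of 1.38 and O2-C8 with a bond order of 1.29.

Turning to distances, the computed structure has C3-C7 measuring 1.98 Å in the transition structure. The guess of 1.92 Å for C3-C7 is 0.06 Å shorter than the calculated value. The finished bond shows C3-C7 of length 1.57 Å at the path's product end.

Around the proton, the computed structure has O5-H2 with a bond order of 0.29 at the saddle and H2-O2 with a bond order of 0.54. The new hydroxyl group shows O5-H2 measuring 0.98 Å at the path's end. O5-H2 in the transition structure, 1.32 Å, is longer than H2-O2, 1.11 Å. The acid group shows H2-O2 of length 0.98 Å at the path's reactant end, against H2-O2 at 1.11 Å at the saddle. The guess of 1.25 Å for H2-O2 is 0.14 Å longer than the calculated value. The potential was built to copy ωB97M-V with def2-TZVPD. The energy of the saddle point was lowered by three tenths of a kcal/mol, a correction fitted to DFT on like steps. Electronic energies hold no zero-point energy, while a hydrogen moves in this step.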